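The first thought on seeing `C[CH2:6]C[CH:7]=[O:8].C=[CH:9][NH2:1]>>C=[CH:9][CH:6](C)C[CH:7]([OH:8])[NH2:1]` would be of three events bundled into one motion. Partner A is `C[CH2:6]C[CH:7]=[O:8]`, which bears H6, C6, C7 and O8, and partner B is `C=[CH:9][NH2:1]`, which bears N1 and C9. From the drawing, C6-C9, C7-N1 and O8-H6 are the new bonds, while C6-H6 and N1-C9 break.

What would make such a step hard? The forecaster reasoned that H6 would have to leave an unactivated saturated carbon with no allylic or enolic assistance. It argued that lone-pair conjugation with the alkene would make N1-C9 a strong bond to sever. The forecaster judged that two strong bonds would have to be substantially broken before the new ones delivered much stabilization. The forecaster concluded that the barrier should stand above typical pericyclic values. At the saddle, C6-H6 should be stretched substantially yet stay uncleaved, and N1-C9 should be stretched with the nitrogen caught between its two carbon partners. The forecaster assumed breaking and forming to have progressed to comparable degrees, with little driving force to shift the saddle. The transition state should therefore be central.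

A sceptic must ask whether one saddle point links the two ends at all. The search ends on a structure with a single imaginary frequency of 180i cm-1, and the path has a single stage. At the transition state the reacting atoms form a ring of six atoms.

What has become of the bond that H6 leaves? The calculation has C6-H6 measuring 1.10 Å at the reactant end of the path and C6-H6 measuring 2.02 Å at the transition state. The forecast of 1.45 Å for C6-H6 is 0.57 Å shorter than the calculated value.

And the bond that the nitrogen leaves? Here the optimised structures give N1-C9 measuring 1.39 Å at the reactant end of the path and N1-C9 measuring 1.49 Å at the transition state. On this distance, the forecast of 2.05 Å for N1-C9 is 0.56 Å longer than the calculated value.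

What of the three new bonds? They stand at C6-C9 measuring 2.50 Å, C7-N1 measuring 1.55 Å and O8-H6 measuring 1.00 Å. Which motions make up the passage over the saddle? Of the stretching of the several forming and breaking bonds in the imaginary mode, C6-H6 makes up 53%, and of the stretching of the several forming and breaking bonds in the imaginary mode, C6-C9 makes up 44%.

How high is all this? One convention has to be fixed beforehand: unless something else is named, an energy here is an electronic energy at M06-2X/def2-TZVP on geometries from B3LYP-D3(BJ)/def2-SVP in the gas phase, and a barrier is counted from the separated molecules. Does the answer depend on the functional? On the geometries optimised at B3LYP-D3(BJ)/def2-SVP, the saddle point's and those of the minima on both sides, the barrier in electronic energy above the separated molecules in the gas phase comes to 74.8 kcal/mol at B3LYP-D3(BJ)/def2-SVP, 78.3 kcal/mol at ωB97M-V/def2-TZVP and 76.6 kcal/mol at M06-2X/def2-TZVP. Concerning the height, the blind forecast of 70.0 kcal/mol for the barrier in electronic energy above the separated molecules at M06-2X/def2-TZVP//B3LYP-D3(BJ)/def2-SVP in the gas phase lies 6.6 kcal/mol under the calculated value.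

What does each partner pay on the way up? The electronic distortion energy of partner B at B3LYP-D3(BJ)/def2-SVP in the gas phase, 15.1 kcal/mol, is smaller than that of partner A, 110.1 kcal/mol. What do the bent partners get back from each other? The answer lies in an electronic interaction energy of -50.3 kcal/mol between the two distorted partners at the transition state at B3LYP-D3(BJ)/def2-SVP in the gas phase. Which frontier pairing stands closer? The gap from the HOMO of partner B to the LUMO of partner A at B3LYP-D3(BJ)/def2-SVP, 4.8 eV, is smaller than the gap from the HOMO of partner A to the LUMO of partner B at B3LYP-D3(BJ)/def2-SVP, 8.2 eV.

Does charge move between the partners, and in which direction? The meaning of the terms has to be settled here: the bond orders are of Wiberg's kind, in the IAO basis and the charges are IAO charges, at B3LYP-D3(BJ)/def2-SVP. Partner B has given up 0.29 e of charge at the transition state, and partner A has taken up 0.29 e of charge at the transition state.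

The remaining question is how far each bond has come. For the hydrogen, C6-H6 has made 91% of its change in bond order at the transition state, and O8-H6 has made 89% of its change in bond order. For the nitrogen's new bond, C7-N1 has made 81% of its change in bond order. For the two remaining bonds, C6-C9 has made 27% of its change in bond order, and N1-C9 has made 20% of its change in bond order. On average the several forming and breaking bonds stand at 62% of their change in bond order, with a synchronicity of 0.69 at the transition state. The blind forecast that the transition state would be central does not hold: the transition state is late.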